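How far off was the blind forecast for this step, item by item?

Start with what was in view: the drawn step, `Cc1cc(-c2cccc(C(F)(F)F)c2)c[n:3][c:5]1[N:8]=[N+:2]=[N-:4]>>Cc1cc(-c2cccc(C(F)(F)F)c2)c[n:3]2[c:5]1[n:8][n:2][n:4]2`. The forecaster had that drawing, the bond that forms, the level and the medium. Every computed number stayed hidden from it, so it could work only from the structures. The step drawn here, read from left to right, is an azide-tetrazole ring closure.

Read the drawing slowly, as it had to. The six-membered ring holds one nitrogen, N3, and the neighbouring carbon C5 carries the azide chain N8, N2, N4. That chain bears a formal plus on N2 and a formal minus on N4, and the closed product is drawn with neither. The ring also has a methyl group beside C5 and, opposite C5, a phenyl group with a trifluoromethyl group on it. N3 and N4 are apart on the left and joined on the right, so N3-N4 is the bond that forms. The drawing marks no bond as breaking. The closure adds a five-membered ring fused to the six-membered one.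

From these structures the forecaster reasoned that the azide would have to bend away from linear. It reasoned that the six-membered ring would also have to give something up to carry a bridgehead nitrogen. The forecaster expected the trifluoromethylphenyl group to pull electron density from the ring. It thought that N3 should then be a poorer nucleophile, and that the barrier should go up a little. The forecaster concluded with a guessed figure for that barrier.

The forecaster pictured a climb spent mainly on bending the azide. It reasoned that N3 and N4 should still stand apart at the top, and it guessed a distance for them. The forecaster expected the fused product to be only slightly more stable than the azide. It concluded that the transition state should be central.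

Keep those items in mind, and we will take the computed values one at a time. The calculation opens with the shape of the route. The path has a single stage. What follows is electronic energy at ωB97X-D/def2-TZVP on geometries from B3LYP-D3(BJ)/def2-SVP in the gas phase, with each barrier counted from the minimum at the reactant end of the path, wherever nothing else is named.

How high is the top of the path? On the geometries optimised at B3LYP-D3(BJ)/def2-SVP, the saddle point's and those of the minima on both sides, the barrier in electronic energy above the minimum at the reactant end of the path in the gas phase comes to 20.1 kcal/mol at B3LYP-D3(BJ)/def2-SVP, 18.0 kcal/mol at B3LYP/6-31G(d), 19.6 kcal/mol at PBE0-D3(BJ)/def2-TZVP, 19.8 kcal/mol at ωB97M-V/def2-TZVP and 21.4 kcal/mol at ωB97X-D/def2-TZVP. The blind forecast of 23.0 kcal/mol for the barrier in electronic energy above the minimum at the reactant end of the path at ωB97X-D/def2-TZVP//B3LYP-D3(BJ)/def2-SVP in the gas phase turned out 1.6 kcal/mol too high, which counts as a hit.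

What does a continuum around the molecule do to that climb? At B3LYP-D3(BJ)/def2-SVP, in electronic energy, the SMD (solvation model based on density) continuum model of acetonitrile in place of the gas phase lowers the barrier, counted from the reactant at its lowest located minimum, by 2.0 kcal/mol. A second medium gives a further figure to set beside it. At B3LYP-D3(BJ)/def2-SVP, in electronic energy, the SMD (solvation model based on density) continuum model of toluene in place of the gas phase lowers the barrier, counted from the reactant at its lowest located minimum, by 1.2 kcal/mol.

And the energy of the whole step? The closed ring comes with a reaction energy of -3.7 kcal/mol at ωB97X-D/def2-TZVP//B3LYP-D3(BJ)/def2-SVP in the gas phase, in electronic energy, between the minima at the two ends of the path.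

Now the forming bond, in plain distance. The optimised structures have an N3-N4 distance of 1.35 Å at the product end of the path and an N3-N4 distance of 1.99 Å at the transition state. The forecast of 1.95 Å for N3-N4 turned out 0.04 Å too short, which counts as a hit.

That leaves the electrons, and one convention has to come in for them. Charges are IAO charges and bond orders are Wiberg bond orders in the IAO basis, at B3LYP-D3(BJ)/def2-SVP. On the ring nitrogen the path runs from -0.31 e on N3 at the reactant end of the path to -0.18 e on N3 at the transition state. On the azide terminus it runs from -0.13 e on N4 at the reactant end of the path to -0.07 e on N4 at the transition state.

Now the bond orders, where the calculation has N3-N4 with a bond order of 0.45, C5-N8 with a bond order of 1.18 and N2-N4 with a bond order of 2.10. N3-N4 has covered 36% of the way to its product bond order. One item remains on your tally, the look of the saddle point. The blind forecast that the transition state would be central does not hold: the saddle point is early.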